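In `FC(F)[CH2:8][OH:4]`, C8 carries the hydroxyl oxygen O4 with its H4, carries H8, and has a difluoromethyl carbon as its neighbour. In `FC(F)(F)c1ccc(C[CH:2]=[O:1])cc1`, the carbonyl carbon C2 is double-bonded to O1 and has a methylene group as its neighbour, and that methylene group leads to a benzene ring with a trifluoromethyl group in the para position.

The step as drawn is `FC(F)[CH2:8][OH:4].FC(F)(F)c1ccc(C[CH:2]=[O:1])cc1>>FC(F)[CH:8]=[O:4].FC(F)(F)c1ccc(C[CH2:2][OH:1])cc1`. H8-C8 and O4-H4 break, and H8-C2 and H4-O1 form. C8-O4 rises to a double bond, and C2-O1 drops to a single bond.

The step drawn here, read from left to right, is an uncatalysed transfer of two hydrogens from an alcohol to a carbonyl group.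

The saddle point and the minima on both sides were optimised at B3LYP-D3(BJ)/def2-SVP, and every other level here is a single point on those geometries. How far does the barrier differ from level to level, and what are the barrier and the reaction energy at each one? For all that comes, unless the sentence names something else, read every energy as electronic energy at B3LYP-D3(BJ)/def2-SVP in the gas phase and every barrier as measured from the separated molecules.

What happens to the barrier at B3LYP/6-31G(d)? In the calculation, from B3LYP-D3(BJ)/def2-SVP to B3LYP/6-31G(d)//B3LYP-D3(BJ)/def2-SVP the barrier, counted from the separated molecules, rises by 10.9 kcal/mol; both barriers are in electronic energy in the gas phase.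

And at B3LYP-D3(BJ)/def2-TZVP, which keeps the name of the geometry's own level and changes its basis set? Here from B3LYP-D3(BJ)/def2-SVP to B3LYP-D3(BJ)/def2-TZVP//B3LYP-D3(BJ)/def2-SVP the barrier, counted from the separated molecules, rises by 6.6 kcal/mol; both barriers are in electronic energy in the gas phase.

Which way does M06-2X/def2-TZVP take it? The computed shift is this: from B3LYP-D3(BJ)/def2-SVP to M06-2X/def2-TZVP//B3LYP-D3(BJ)/def2-SVP the barrier, counted from the separated molecules, rises by 9.3 kcal/mol; both barriers are in electronic energy in the gas phase.

What of PBE0-D3(BJ)/def2-TZVP? For this saddle point, from B3LYP-D3(BJ)/def2-SVP to PBE0-D3(BJ)/def2-TZVP//B3LYP-D3(BJ)/def2-SVP the barrier, counted from the separated molecules, rises by 3.6 kcal/mol; both barriers are in electronic energy in the gas phase.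

That leaves ωB97X-D/def2-SVP, with the basis set of the geometry's own level. On the same structures, from B3LYP-D3(BJ)/def2-SVP to ωB97X-D/def2-SVP//B3LYP-D3(BJ)/def2-SVP the barrier, counted from the separated molecules, rises by 3.7 kcal/mol; both barriers are in electronic energy in the gas phase.

How high, then, is the barrier at each level? Taking the levels in the same order, the barrier in electronic energy above the separated molecules in the gas phase, always with the saddle point and the minima on both sides as optimised at B3LYP-D3(BJ)/def2-SVP, comes to 20.2 kcal/mol at B3LYP-D3(BJ)/def2-SVP, 31.1 kcal/mol at B3LYP/6-31G(d), 26.8 kcal/mol at B3LYP-D3(BJ)/def2-TZVP, 29.5 kcal/mol at M06-2X/def2-TZVP, 23.8 kcal/mol at PBE0-D3(BJ)/def2-TZVP and 23.9 kcal/mol at ωB97X-D/def2-SVP.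

Now the reaction energies, which form a question of their own. For the first three levels the calculation has a 6.4 kcal/mol reaction energy at B3LYP-D3(BJ)/def2-SVP in the gas phase, in electronic energy, between the separate, relaxed molecules of the two sides, a 6.6 kcal/mol reaction energy at B3LYP/6-31G(d)//B3LYP-D3(BJ)/def2-SVP in the gas phase, in electronic energy, between the separate, relaxed molecules of the two sides and a 6.1 kcal/mol reaction energy at B3LYP-D3(BJ)/def2-TZVP//B3LYP-D3(BJ)/def2-SVP in the gas phase, in electronic energy, between the separate, relaxed molecules of the two sides. The other three single points give a 6.4 kcal/mol reaction energy at M06-2X/def2-TZVP//B3LYP-D3(BJ)/def2-SVP in the gas phase, in electronic energy, between the separate, relaxed molecules of the two sides, a 6.3 kcal/mol reaction energy at PBE0-D3(BJ)/def2-TZVP//B3LYP-D3(BJ)/def2-SVP in the gas phase, in electronic energy, between the separate, relaxed molecules of the two sides and a 6.3 kcal/mol reaction energy at ωB97X-D/def2-SVP//B3LYP-D3(BJ)/def2-SVP in the gas phase, in electronic energy, between the separate, relaxed molecules of the two sides.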